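The forecaster thought at once of two groups trading places across one bond. I follow that thought before I look at any number. The starting molecule is `C[NH:6][CH2:2][N:1](C)[OH:4]`. The product is `C[NH:6][N:1](C)[CH2:2][OH:4]`. I read off the drawn structures what has to happen. N6 is bonded to C2 and must end up on N1. O4 is bonded to N1 and must end up on C2. C2 and N1 are joined in both drawings. Two bonds break and two bonds form. C2-N6 breaks. N1-O4 breaks. N1-N6 forms. C2-O4 forms.

Now the reasoning from the structures alone. The forecaster pictured both migrating atoms bridging C2 and N1 in a four-centre arrangement. It reasoned that no lone pair was placed to open a cheaper route in separate steps, but it was mistaken about the lone pairs: the one on N6 is placed to displace O4 from N1, whether or not that route is cheaper. It reasoned that the bridging atoms would pass through awkward angles with weakened bonds on both sides, so the barrier should be high. The forecaster argued that a weak nitrogen-oxygen bond would be traded for a strong carbon-oxygen bond. It mistakenly thought that the carbon-nitrogen bond given up would be roughly paid back by the nitrogen-nitrogen bond, which is in fact considerably weaker. The forecaster concluded that this balance should pull the barrier down somewhat. It thought that the methyl groups on the two nitrogens would help as well. On the geometry, the forecaster expected C2-N6 to be stretched well beyond an ordinary single bond. It expected N1-N6 to be long too, though the shorter of the two. The forecaster pictured each migrating atom about midway in its transfer, and it guessed a central transition state.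

That is the whole of the expectation. I commit to it and move on to the calculation.

I start with geometry. The reacting atoms form a ring of four atoms at the saddle point. I take the migrating nitrogen. On its new side, the optimised structure has N1-N6 measuring 1.80 Å at the transition state. For this distance, the forecast of 1.95 Å for N1-N6 came out 0.15 Å too long, which counts as a hit. The end point of that bond is N1-N6 measuring 1.41 Å at the product end of the path.

Then the side that N6 is leaving. It sets out from C2-N6 measuring 1.43 Å at the reactant end of the path. The saddle point shows C2-N6 measuring 1.68 Å at the transition state. The forecast of 2.00 Å for C2-N6 came out 0.32 Å too long. The guess that N1-N6 would be shorter than C2-N6 did not hold.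

Next the oxygen. I look at both of its contacts in the ring. The structure has N1-O4 measuring 2.15 Å and C2-O4 measuring 2.02 Å.

How far has each bond come? I need a convention for that: the charges are IAO charges and the bond orders are of Wiberg's kind, in the IAO basis, at B3LYP-D3(BJ)/def2-SVP. I go through the four bonds. For the nitrogen-oxygen bond, N1-O4 has made 77% of its change in bond order at the transition state. For the new nitrogen-nitrogen bond, N1-N6 has made 56% of its change in bond order. For the carbon-nitrogen bond, C2-N6 has made 42% of its change in bond order. For the carbon-oxygen bond, C2-O4 has made 27% of its change in bond order. Along the whole route, along the path C2-O4 lags behind N1-O4. What does the oxygen carry meanwhile? I find O4 with a charge of -0.47 e at the reactant end of the path and O4 with a charge of -0.79 e at the transition state. I also note a synchronicity of 0.78 at the transition state. As for the mean, on average the four forming and breaking bonds stand at 50% of their change in bond order at the transition state. Where the saddle point lies on the way: the blind forecast that the transition state would be central holds: this is a central transition state.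

Only the energy is left. The convention comes once: the level is ωB97M-V/def2-TZVP//B3LYP-D3(BJ)/def2-SVP in the gas phase and the energies are given in electronic energy, unless something else is named; a barrier is counted from the minimum at the reactant end of the path. The two end points differ by a reaction energy of -12.7 kcal/mol in electronic energy between the minima at the two ends of the path at ωB97M-V/def2-TZVP//B3LYP-D3(BJ)/def2-SVP in the gas phase. How high is the climb to the four-membered ring? The computed answer is an 80.5 kcal/mol barrier in electronic energy above the minimum at the reactant end of the path at ωB97M-V/def2-TZVP//B3LYP-D3(BJ)/def2-SVP in the gas phase. Set against this value, the blind forecast of 48.0 kcal/mol for the barrier in electronic energy above the minimum at the reactant end of the path at ωB97M-V/def2-TZVP//B3LYP-D3(BJ)/def2-SVP in the gas phase came out 32.5 kcal/mol too low.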